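`C[C:8]#[N+:4][CH-:1]/[C:9](C(F)F)=[N:6]/C`

Methyl groups sit on C8 and on N6, a difluoromethyl group sits on C9, and C1 carries a single hydrogen: these are the groups on the reacting atoms of `C[C:8]#[N+:4][CH-:1]/[C:9](C(F)F)=[N:6]/C>>C[c:8]1[n:4][cH:1][c:9](C(F)F)[n:6]1C`. As drawn, from left to right, this step is a ring closure of a C-imidoyl nitrile ylide to an imidazole.

What is the reactant? Its backbone is an open chain of five atoms, in the order C8, N4, C1, C9, N6. C8 is joined to N4 by a triple bond. N4 carries the formal positive charge, has C1 as its other neighbour and bears no group of its own. C1 carries the formal negative charge and is joined by a single bond to C9. C9 is joined to N6 by a double bond.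

Which atoms come to be bonded? The two ends of that chain, C8 and N6, are apart in the reactant. C8-N6 forms, and it is the one new bond of the step. No bond breaks, and each group stays on the atom that bears it in the reactant.

What happens to the bonds already present? Three of them change in order. Taking one Kekulé drawing of the product, C8-N4 goes from a triple to a double bond, C9-N6 drops to a single bond, and C1-C9 rises to a double bond.

What is new in the product? It holds a five-membered ring with two nitrogen atoms, and it carries neither formal charge. C8 now bears both ring nitrogens beside its methyl group, and N6 has three carbon neighbours.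

On geometries from B3LYP-D3(BJ)/def2-SVP throughout: electronic energies in the gas phase, with barriers from the reactant at its lowest located minimum. From B3LYP-D3(BJ)/def2-SVP to B3LYP-D3(BJ)/def2-TZVP this step's barrier goes from 1.5 kcal/mol to 1.9 kcal/mol: by +0.4 kcal/mol. Over 43 steps of the class, computed alike, that change has a median of +0.4 kcal/mol; its middle eight tenths run from -0.1 kcal/mol to +0.7 kcal/mol: this step lies inside that span. The class's median move, +0.4 kcal/mol, is small: what counts on a next step of this class computed alike is the allowance: the barrier at B3LYP-D3(BJ)/def2-SVP with the median added came within 0.5 kcal/mol of the barrier at B3LYP-D3(BJ)/def2-TZVP in eight of ten or more of these steps. For this step the sum is 1.9 kcal/mol and the barrier at B3LYP-D3(BJ)/def2-TZVP 1.9 kcal/mol: 0.0 kcal/mol apart, within the allowance; taken as it is, the barrier at B3LYP-D3(BJ)/def2-SVP misses that at B3LYP-D3(BJ)/def2-TZVP by 0.4 kcal/mol; this step is itself among the 43 steps counted.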